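`C=CC[N:7]=[N+:3]=[N-:5].FC(F)(F)C[C:8]#[CH:4]>>C=CC[n:7]1[n:3][n:5][cH:4][c:8]1CC(F)(F)F`

`C=C[N:7]=[N+:3]=[N-:5].FC(F)(F)C[C:8]#[CH:4]>>C=C[n:7]1[n:3][n:5][cH:4][c:8]1CC(F)(F)F`

Taken from left to right as drawn, the one reaction is a 1,3-dipolar cycloaddition of an azide to an alkyne and so is the other.

Both reactions start from one alkyne: terminal C4 carries a hydrogen, C8 a methylene bearing the trifluoromethyl group. Beside it on the left-hand side stands an azide, a chain of nitrogens N7, N3, N5 with its carbon group on N7: allyl azide in the allyl member, vinyl azide in the vinyl member. The right-hand side of each is one molecule, a five-membered triazole ring of N7, N3, N5, C4 and C8. Two bonds are new there: N7-C8 forms and N5-C4 forms. No pair of atoms joined on the left is parted on the right; gone are the C8-C4 triple bond and the N7-N3 double bond of the azide, with the plus and minus charges drawn on N3 and N5. The one changed group is the substituent on N7, itself an atom whose bonds change. In the vinyl member a carbon of the carbon-carbon double bond stands directly on N7; in the allyl member a methylene stands on N7 and carries that double bond. On the right-hand side the group sits on ring atom N7, next to C8.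

Gas phase and electronic energy are common to the four reaction energies; a difference of 1.0 kcal/mol or less is too close to call; above that, the lower reaction energy is the more negative or less positive one; for both members the reaction energy is taken between the separate, relaxed molecules of the two sides, right-hand side less left-hand side; the same structures, those optimised at B3LYP-D3(BJ)/def2-SVP, are used at both levels. The allyl member has a reaction energy of -77.6 kcal/mol at B3LYP-D3(BJ)/def2-SVP, the vinyl member one of -72.3 kcal/mol; the two differ by 5.3 kcal/mol, with the allyl member the lower. At ωB97M-V/def2-TZVP the reaction energy of the allyl member is -76.4 kcal/mol and that of the vinyl member -71.7 kcal/mol; the allyl member's reaction energy is the lower of the two, by 4.7 kcal/mol. On paper, the vinyl member's reaction forwards and the allyl member's backwards add up to an exchange, whose energy is the vinyl member's reaction energy less the allyl member's. As the level changes, the allyl member's reaction energy shifts by +1.2 kcal/mol, the vinyl member's by +0.6 kcal/mol: the difference goes from +5.3 kcal/mol to +4.7 kcal/mol, a change of 0.6 kcal/mol. For 420 pairs from 327 reactions of the class, the median sizes are 0.6 kcal/mol for the shift of a reaction energy and 0.4 kcal/mol for the change of a difference; in eight pairs out of ten the change stays at 0.8 kcal/mol or less; ranking is possible at B3LYP-D3(BJ)/def2-SVP for 264 pairs: at ωB97M-V/def2-TZVP the ranking comes out the same in 237, opposite in none, too close to call in 27; this pair was itself counted. If the pair is a new one of this class, the difference at B3LYP-D3(BJ)/def2-SVP serves as the estimate at ωB97M-V/def2-TZVP, to within 0.8 kcal/mol eight times out of ten; in 237 of the 264 ranked pairs the lower member stays the same; for a single reaction energy the median shift is 0.6 kcal/mol, above the difference's 0.4 kcal/mol yet under two times that; the 0.8 kcal/mol reflects how the differences scatter, not how accurate either level is. For this pair the rule is off by 0.6 kcal/mol, a miss within the 0.8 kcal/mol that covers eight pairs in ten; at B3LYP-D3(BJ)/def2-SVP as at ωB97M-V/def2-TZVP, the lower reaction energy belongs to the allyl member.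

How often such an estimate holds was counted on some computed cases of the class; for further cases it may hold less often.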